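For later, what sits at the reacting atoms, straight from the drawing: `C=C[C:9]#[N+:5][O-:2].FC(F)(F)/[N:8]=[CH:4]/c1ccccc1>>C=C[C:9]1=[N:5][O:2][C@H:4](c2ccccc2)[N:8]1C(F)(F)F`. The step drawn here, read from left to right, is a 1,3-dipolar cycloaddition of a nitrile oxide to an imine. In the nitrile oxide the labelled atoms run C9, N5, O2 in a chain. C9 carries a vinyl group, whose two carbons have no labels and appear in none of the bond changes. C9-N5 is drawn as a triple bond. N5 bears a formal plus charge. O2 is a terminal oxygen with N5 as its one neighbour, and it bears a formal minus charge. In the imine, N8 carries a trifluoromethyl group, attached through its carbon, and C4 carries a phenyl group and one hydrogen. N8-C4 is drawn as a double bond, with no formal charge at either end. So the nitrile oxide offers a three-atom chain with C9 and O2 at its ends, and the imine offers a two-atom unit with N8 and C4 at its ends. Two bonds form: C9-N8 and O2-C4. C9-N5 drops to a double bond. N8-C4 drops to a single bond. N5-O2 is drawn as a single bond on both sides of the arrow. The new ring in the product has five members: O2, N5, C9, N8, C4. Both formal charges are gone. C9 now bears the vinyl group, a double bond to N5 and a single bond to N8. N8 is a ring nitrogen that still holds the trifluoromethyl group. C4 lies between O2 and N8, still bears its phenyl group and hydrogen, and is drawn as a stereocentre with one configuration. The geometries come from B3LYP-D3(BJ)/def2-SVP; the barriers, electronic energies in the gas phase, count from the separated molecules. 7.2 kcal/mol at B3LYP-D3(BJ)/def2-SVP, 11.3 kcal/mol at B3LYP-D3(BJ)/def2-TZVP: this step's barrier moves by +4.1 kcal/mol between the two. Of its class 50 steps are computed alike: for them that move has a median of +3.1 kcal/mol, and eight of ten lie between +2.0 kcal/mol and +4.2 kcal/mol: this step lies inside that span. For a next step of this class computed alike: add the class's median to the barrier at B3LYP-D3(BJ)/def2-SVP and allow for 1.1 kcal/mol: in eight of ten or more of these steps the sum lay that near the barrier at B3LYP-D3(BJ)/def2-TZVP. This step's own sum, 10.3 kcal/mol, misses its barrier at B3LYP-D3(BJ)/def2-TZVP by 1.0 kcal/mol: within the allowance; with nothing added the two barriers lie 4.1 kcal/mol apart; this step is itself among the 50 steps counted.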